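`CO[C:8]1=[C:7](c2ccccn2)[C@H:4]2CC[C@@H:9]1[C:6]2=[O:3]`

What does a formyl group on C7 do to this reaction, compared with a 2-pyridyl group?

Start from the reaction as drawn, here for the 2-pyridyl member: `CO[C:8]1=[C:7](c2ccccn2)[C@H:4]2CC[C@@H:9]1[C:6]2=[O:3]>>CO[C:8]1=[CH:9]CC[CH:4]=[C:7]1c1ccccn1.[C-:6]#[O+:3]`. The formyl member starts from `CO[C:8]1=[C:7](C=O)[C@H:4]2CC[C@@H:9]1[C:6]2=[O:3]` and differs in that one group. In both, the bridging carbonyl carbon C6 is bonded to the bridgehead carbons C4 and C9. C4 carries the alkene carbon C7, and C9 carries C8, which bears the methoxy group. Both C4-C6 and C9-C6 break, and C6 leaves with O3 as carbon monoxide. The group that varies stands on C7, next to the reacting atom C4, and it holds no breaking bond itself.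

A blind forecaster reasoned that the carbon losing its bond would find relief by conjugation into the neighbouring alkene. It mistakenly expected the group on C7 to sit at the end of that developing conjugated system, though C7 is the middle carbon of the allyl unit C4-C7-C8. On that premise, the forecaster thought that a formyl group would extend the conjugation and would stabilise any charge or radical along C4, C7 and C8, which is probably wrong for a group on the middle carbon. It reasoned that a 2-pyridyl ring would twist somewhat out of the alkene plane beside the methoxy group, and that it would be a weaker acceptor than an aldehyde. The forecaster concluded that the formyl member would reach its transition state more easily. It reasoned that the gap would be limited because the group would stand one atom away from the breaking bonds.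

Unless something else is named, an energy here is an electronic energy at ωB97M-V/def2-TZVP on geometries from B3LYP-D3(BJ)/def2-SVP in the gas phase, and a barrier is counted from the reactant at its lowest located minimum. On the order of the two members, the blind forecast that the formyl member would have the lower barrier holds: the barrier in electronic energy above the reactant at its lowest located minimum at ωB97M-V/def2-TZVP//B3LYP-D3(BJ)/def2-SVP in the gas phase for the formyl member, 36.8 kcal/mol, is lower than that for the 2-pyridyl member, 39.5 kcal/mol. The blind forecast of 1.5 kcal/mol for the gap by which the formyl member would lie below the other, both barriers taken in electronic energy above the reactant at its lowest located minimum at ωB97M-V/def2-TZVP//B3LYP-D3(BJ)/def2-SVP in the gas phase, came out 1.2 kcal/mol too small, which counts as a hit. Put as one figure for the pair, the barrier in electronic energy above the reactant at its lowest located minimum at ωB97M-V/def2-TZVP//B3LYP-D3(BJ)/def2-SVP in the gas phase of the 2-pyridyl member lies 2.7 kcal/mol above that of the formyl member.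

Now let us go through the transition states bond by bond. By bond order is meant the Wiberg bond order in the IAO basis, at B3LYP-D3(BJ)/def2-SVP. C4 stands beside the varied group, so the bond to ask about is C4-C6, and then C9-C6. Take the 2-pyridyl member, where C9-C6 at the transition state of the 2-pyridyl member, 2.37 Å, is longer than C4-C6, 1.91 Å. Turning to the formyl member, C9-C6 at the transition state of the formyl member, 2.37 Å, is longer than C4-C6, 1.94 Å. As for progress along the two bonds, C9-C6 is further along than C4-C6 at the transition state of the 2-pyridyl member, and at the transition state of the formyl member, C4-C6 is less advanced than C9-C6. Setting the two structures side by side, the two members are about the same in the C4-C6 distance, the C9-C6 distance, the mean share of their change in bond order that the two breaking bonds have made and the synchronicity, all at the transition state. On the place of the saddle point along the path, the transition state is central in both members.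

The step ends at the conjugated diene and carbon monoxide, where the reaction energy in electronic energy between the separate, relaxed molecules of the two sides at ωB97M-V/def2-TZVP//B3LYP-D3(BJ)/def2-SVP in the gas phase for the formyl member, 7.5 kcal/mol, is lower than that for the 2-pyridyl member, 9.0 kcal/mol. Finally, the barrier in electronic energy above the reactant at its lowest located minimum at B3LYP-D3(BJ)/def2-SVP in the gas phase for the formyl member, 35.2 kcal/mol, and that for the 2-pyridyl member, 36.1 kcal/mol, are about the same.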